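`C/[N:5]=[N+:8](\C)[N-:3]C(=O)C(F)(F)F.FC(F)(F)[C:9]#[CH:1]>>C[N:5]1[N:8](C)[N:3](C(=O)C(F)(F)F)[CH:1]=[C:9]1C(F)(F)F`

`CC[N-:3]/[N+:8](C)=[N:5]/C.FC(F)(F)[C:9]#[CH:1]>>CC[N:3]1[N:8](C)[N:5](C)[C:9](C(F)(F)F)=[CH:1]1`

Each of the two reactions drawn here, read from left to right, is a 1,3-dipolar cycloaddition of an azimine to an alkyne.

Same in both, the trifluoroacetyl member and the ethyl member: the alkyne partner and most of the azimine. The alkyne is terminal, with the trifluoromethyl group on C9 and a hydrogen on C1. The azimine is a chain of three nitrogens, N5, N8 and N3. N5 and N8 each carry a methyl group and are joined by a double bond, N8 has the formal plus charge, and N3 has the formal minus charge.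

Bond changes are also shared. N5-C9 forms and N3-C1 forms, closing the chain onto the alkyne. As drawn, no bond breaks. N5-N8 drops to a single bond, and C9-C1 drops to a double bond.

The one changed group is the substituent on N3. In the trifluoroacetyl member, N3 is bonded to the carbonyl carbon of a trifluoroacetyl group; in the ethyl member, it is bonded to the methylene carbon of an ethyl group. Either way, the group sits directly on a reacting atom, at one end of the new bond N3-C1.

Each product is a five-membered ring of three nitrogens and two carbons, with no formal charges. The ring keeps a double bond between C1 and C9, and every ring nitrogen carries a substituent: methyl on N5 and N8, and the trifluoroacetyl or ethyl group on N3.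

A barrier means, for both members, the height above the separated molecules; a gap is called only where it is larger than 1.0 kcal/mol; electronic energy and the gas phase apply to every barrier here; the geometries come from B3LYP-D3(BJ)/def2-SVP for both levels.

At M06-2X/def2-TZVP one finds a barrier of 9.5 kcal/mol for the trifluoroacetyl member and of 19.1 kcal/mol for the ethyl member; between the two lies a gap of 9.6 kcal/mol, the trifluoroacetyl member being the lower.

At ωB97M-V/def2-TZVP the calculation gives 7.9 kcal/mol for the trifluoroacetyl member and 19.2 kcal/mol for the ethyl member; the gap is 11.3 kcal/mol, and the lower barrier is the trifluoroacetyl member's.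

With the change of level the trifluoroacetyl member's barrier moves by -1.6 kcal/mol and the ethyl member's by +0.1 kcal/mol; the gap between the two, counted as the ethyl member's barrier less the trifluoroacetyl member's, changes from +9.6 kcal/mol to +11.3 kcal/mol, by 1.7 kcal/mol.

Over 570 counted pairs, made of 377 reactions of this class, barriers move by 1.0 kcal/mol in the median, gaps by 0.4 kcal/mol, each taken without its sign; in eight of ten pairs the gap moves by 0.8 kcal/mol at most; where the gap is called at M06-2X/def2-TZVP, in 402 pairs, the order holds at ωB97M-V/def2-TZVP in 358, turns in none and is too close to call in 44; the count takes in this pair too.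

Turning to a further pair of the class, the gap at M06-2X/def2-TZVP carries over to ωB97M-V/def2-TZVP as it is, within 0.8 kcal/mol in eight cases of ten; a barrier by itself moves by 1.0 kcal/mol in the median, at least twice as far as a gap (0.4 kcal/mol); what is counted is what the change of level does to a pair's gap, not the error of either level.

With 1.7 kcal/mol, the move of this pair's gap lies beyond the allowance of 0.8 kcal/mol; the order of the two holds, with the trifluoroacetyl member the lower at M06-2X/def2-TZVP as at ωB97M-V/def2-TZVP.

How often such an estimate holds was counted on some computed cases of the class; for further cases it may hold less often.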